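How high is the barrier for this step? Here it is: `[Rh+2:6]<-1<-2<-3<-4([O:1]C(C)=[O:5])(<-[cH]5[cH]1[cH]2[cH-]3[cH]45)<-[n:2]1nc(ccc1-c1[cH:3]cncc1)SCc1ccc(cc1)C>>[Rh+2:6]<-1<-2<-3<-4<-5(<-[O:1]=C([OH:5])C)([c:3]6cnccc6-c6[n:2]5nc(SCc5ccc(cc5)C)cc6)<-[cH-]5[cH]4[cH]3[cH]1[cH]25` What happens here is a carbon-hydrogen cleavage at rhodium in which a bound carboxylate takes the hydrogen. As drawn, Rh6-C3 and H3-O5 form, and C3-H3 breaks. A neural network potential named OrbMol v2 produced both energies and geometries. In the starting complex Rh6 carries cyclopentadienyl and acetate, the acetate through O1, with O5 as its other oxygen. N2, from a pyridazine ring, also sits on Rh6; the carbon beside N2 carries a pyridine ring holding C3 and H3, and the far side of the pyridazine carries a sulfur with a methylbenzyl group. The drawing leaves it out, but at the start C3 is in contact with Rh6. The whole holds one positive charge overall, and no counterion was included.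

The forecast came first, from a forecaster who had the drawing, the kind of step and a note on the starting form, and no number. The forecaster reasoned that a bare ring on a cationic metal left Rh6 strongly electrophilic and less crowded than a permethylated one, and that the twist about the biaryl bond let C3-H3 lean onto Rh6, with part of the cost of approach already paid. O5 looked like an internal base waiting by H3, which suggested one concerted proton shuttle with the acetate staying on the metal through O1. The electron-poor pyridine ring made H3 more acidic, though it donated less at the start, and the main costs seemed to be stretching C3-H3 and rotating the acetate, which pointed to a fairly low saddle. For the end, the forecaster weighed a strong rhodium-aryl bond and a new oxygen-hydrogen bond against the lost carboxylate attraction and the gas-phase price of separating charge, and settled on a slightly uphill step. At the saddle, the forecaster pictured Rh6-C3 nearly formed and C3-H3 clearly stretched, with the proton roughly midway to O5.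

Now the calculation. This is one step of the cycle, from a complex treated as already formed. The start is the form with one arm of the carboxylate free, and the cost of reaching it from the chelate is not counted. OrbMol v2 aims to copy ωB97M-V/def2-TZVPD; a small network taught at this level on similar steps corrected the electronic energies. The electronic energies hold no zero-point energy, while a hydrogen moves in this step. Counting starts at the starting form, in gas-phase electronic energy. The calculation finds a climb of 3.9 kcal/mol to the saddle point. The barrier comes from a single starting conformer. The guess for the barrier, 10.0 kcal/mol, lay 6.1 kcal/mol too high. The second minimum sits 17.1 kcal/mol below the first, which leaves 21.0 kcal/mol for the reverse step. For end minus start the forecast came to 1.0 kcal/mol, 18.1 kcal/mol too high.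

On to the geometry. At the start Rh6-C3 is 2.49 Å, at the transition state 2.21 Å, at the end 2.03 Å. The guess of 2.18 Å for Rh6-C3 in the transition state proved 0.03 Å too short. C3-H3 moves from 1.09 Å at the start to 1.25 Å at the saddle point. The guess for C3-H3 at the transition state, 1.34 Å, ended up 0.09 Å too long. H3-O5 is 1.43 Å at the saddle point and 0.98 Å at the end. The angle C3-H3-O5 measures 164° in the transition structure. At the transition state Rh6-O1 comes to 2.07 Å; it is 2.02 Å at the start and 2.14 Å at the end. Rh6-N2 stands at 2.06 Å in the transition structure, against 2.07 Å at the start and 2.05 Å at the end. At the transition state the angle N2-Rh6-C3 is 77°, at the end 79°. The angle O1-Rh6-C3 is 101° in the transition structure.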